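At the reactant end of the path, the atoms are bonded as drawn on the left of this arrow: `C/[N:7]=[N+:4](\C)[N-:3]C(=O)C(F)(F)F.Br[C:9]#[CH:2]>>C[N:7]1[N:4](C)[N:3](C(=O)C(F)(F)F)[C:9](Br)=[CH:2]1`.

The step drawn here, read from left to right, is a 1,3-dipolar cycloaddition of an azimine to an alkyne.

The azimine `C/[N:7]=[N+:4](\C)[N-:3]C(=O)C(F)(F)F` holds a chain of three nitrogen atoms. N7 carries a methyl group and is drawn with a double bond to N4. N4 carries the second methyl group. N3 carries the trifluoroacetyl group. The alkyne `[CH:2]#[C:9]Br` has a triple bond between C9, which bears the bromine, and C2, which bears the hydrogen.

Comparing the two sides of the arrow, two bonds form: N7-C2 and N3-C9. The drawing fixes which end goes where, with N7 joined to the carbon that bears hydrogen and N3 to the carbon that bears bromine. N7-N4 drops to a single bond, and C2-C9 is drawn as a double bond on the right. The product `CN1C=C(Br)N(C(=O)C(F)(F)F)N1C` is a ring of five atoms, three nitrogens and two carbons, with both methyl groups, the trifluoroacetyl group and the bromine still in place.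

What the structures leave open is where on the path the saddle point stands and how high it is. Energies are given in electronic energy at B3LYP-D3(BJ)/def2-SVP in the gas phase, unless something else is named, and a barrier is counted from the complex of the two partners. Bond orders are Wiberg bond orders in the IAO basis and charges are IAO charges.

Where does the transition state lie? The transition state comes at 37% of the stretch of the path in which the bonds change.

What do the energy and the atoms N7, C2, N3 and C9 show there? 37% into the stretch of the path in which the bonds change, the electronic energy at B3LYP-D3(BJ)/def2-SVP in the gas phase stands at 12.4 kcal/mol above the complex of the two partners; N7-C2 is 2.10 Å long (bond order 0.35), N3-C9 is 2.28 Å long (0.25).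

What barrier does this amount to? The calculation gives a barrier of 12.4 kcal/mol in electronic energy above the complex of the two partners at B3LYP-D3(BJ)/def2-SVP in the gas phase, alongside a barrier of 16.4 kcal/mol in electronic energy above the complex of the two partners at ωB97M-V/def2-TZVP//B3LYP-D3(BJ)/def2-SVP in the gas phase.

How far have the two forming bonds come at the transition state? The two forming bonds have made 28% of their change in bond order at the transition state, on average: by that measure (under 40% early, over 60% late) it is early; where it lies on the way, in per cent of the stretch, is another measure. The path runs in one stage.

N7, C2, N3 and C9 remain the atoms to look at. 98% into the stretch of the path in which the bonds change, the electronic energy at B3LYP-D3(BJ)/def2-SVP in the gas phase stands at 36.0 kcal/mol below the complex of the two partners; N7-C2 is 1.44 Å long (bond order 1.09), N3-C9 is 1.56 Å long (0.90). The point at 98% of that stretch is not the path's end: its energy stands 19.0 kcal/mol above the minimum at the product end of the path. The step has a reaction energy of -55.0 kcal/mol in electronic energy between the minima at the two ends of the path at B3LYP-D3(BJ)/def2-SVP in the gas phase.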